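The groups around the reacting atoms can be read straight from the drawing, `CC(=O)c1ccc([C:1]#[N+:7][N-:3][C:4](C(F)(F)F)=[CH2:5])cc1>>CC(=O)c1ccc([C:1]2=[N:7][N:3]=[C:4](C(F)(F)F)[CH2:5]2)cc1`. C1 carries a benzene ring with an acetyl group in the para position. C4 carries a trifluoromethyl group and is doubly bonded to the methylene end, C5. Between C1 and C4 lie two nitrogens, N7 with a formal positive charge and N3 with a formal negative charge.

As drawn, from left to right, this step is a 1,5-electrocyclisation of an N-vinyl nitrile imine.

The product holds a five-membered ring. C1-C5 forms and closes it. The drawing also changes elsewhere: C1-N7 is triple on the left and double on the right, N3-C4 rises to a double bond, and C4-C5 drops to a single bond.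

Bond orders are Wiberg bond orders in the IAO basis and charges are IAO charges, at B3LYP-D3(BJ)/def2-SVP.

Several questions are open. How far has C1-C5 come at the saddle point? Where do the neighbouring bonds stand at that point? Does charge pass between the two carbons that join? How high is the climb, and where does the step end?

The optimised saddle point has C1-C5 at 2.38 Å at the transition state, and the closed ring has C1-C5 at 1.51 Å at the product end of the path. In terms of bond order, C1-C5 has covered 29% of the way to its product bond order at the transition state. The new bond stands at this point as C1-C5 with a bond order of 0.34. Its neighbours in the ring show C1-N7 with a bond order of 1.99, N3-C4 with a bond order of 1.34 and C4-C5 with a bond order of 1.52.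

Along the path as a whole, the path runs in one stage. In the calculation, the saddle point is early.

Next, the two carbons that join. The reactant has a charge of 0.07 e on C1 at the reactant end of the path and a charge of -0.35 e on C5. The saddle point has a charge of 0.07 e on C1 at the transition state and a charge of -0.36 e on C5.

The energies come next. For these, the level is PBE0-D3(BJ)/def2-TZVP//B3LYP-D3(BJ)/def2-SVP in the gas phase, the energies are given in electronic energy and a barrier is counted from the minimum at the reactant end of the path, unless something else is named. The climb to the saddle point comes out as a barrier of 18.5 kcal/mol at PBE0-D3(BJ)/def2-TZVP//B3LYP-D3(BJ)/def2-SVP in the gas phase, in electronic energy, above the minimum at the reactant end of the path.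

What does a surrounding continuum do to that climb?

The barrier, counted from the reactant at its lowest located minimum, falls by 1.6 kcal/mol on the way from the gas phase into the SMD (solvation model based on density) continuum model of acetonitrile, at B3LYP-D3(BJ)/def2-SVP, in electronic energy.

The barrier, counted from the reactant at its lowest located minimum, moves by 0.3 kcal/mol on the way from the gas phase into the SMD (solvation model based on density) continuum model of toluene, at B3LYP-D3(BJ)/def2-SVP, in electronic energy: the two values count as about the same.

Where the step ends is given by a -41.7 kcal/mol reaction energy at PBE0-D3(BJ)/def2-TZVP//B3LYP-D3(BJ)/def2-SVP in the gas phase, in electronic energy, between the minima at the two ends of the path.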